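Let us look at what sits on the reacting atoms in `CC/[C:3](=[CH:1]\CCC[CH:5]=[CH2:9])[CH:8]=[CH2:4]>>CC[C:3]1=[CH:8][CH2:4][CH2:9][C@@H:5]2CCC[C@@H:1]21`. C3 carries an ethyl group and is bonded to both C1 and C8. C1 carries a chain of three methylene carbons, and that chain runs on to C5. C4 and C9 are bare methylene ends, each at the far end of its own double bond. Two bonds form, C1-C5 and C4-C9. C1-C3 drops to a single bond, C8-C4 drops to a single bond, C5-C9 drops to a single bond, and C3-C8 rises to a double bond. The drawn product has a six-membered ring fused to a five-membered ring, and the three-carbon chain lies in the five-membered one.

The step drawn here, read from left to right, is an intramolecular Diels-Alder reaction.

The transition state on this path is cis.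

What would we expect from these structures alone? The forecaster judged every reacting carbon to be plain hydrocarbon and nothing to be polar. The barrier should be that of a neutral, thermally allowed closure. Alkyl substitution on the diene and the tether would help, and the shape forced on the three-carbon chain would cost something. The forecaster expected the short tether to draw C1 and C5 into contact, so C1-C5 would lead and C4-C9 would lag. Everything should happen at a single saddle point, with no intermediate and no hidden second stage. The forecaster pictured partial bond formation at that saddle point, so the transition state should sit about midway along the path.

Now we walk the path. Unless the sentence names something else, read every energy as electronic energy at B3LYP-D3(BJ)/def2-SVP in the gas phase and every barrier as measured from the minimum at the reactant end of the path. Also, the bond orders are of Wiberg's kind, in the IAO basis.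

Where does the transition state lie? 44% of the stretch of the path in which the bonds change lies before the transition state. Look at C1-C5 and C4-C9 there: once 44% of the stretch of the path in which the bonds change lies behind, the electronic energy at B3LYP-D3(BJ)/def2-SVP in the gas phase has come to 20.4 kcal/mol above the minimum at the reactant end of the path; C1-C5 measures 2.34 Å (bond order 0.31), C4-C9 measures 2.18 Å (0.40).

How high is the climb? The calculation gives a 25.5 kcal/mol barrier above the minimum at the reactant end of the path, in electronic energy at ωB97M-V/def2-TZVP//B3LYP-D3(BJ)/def2-SVP in the gas phase. The path itself carries a 20.4 kcal/mol barrier above the minimum at the reactant end of the path, in electronic energy at B3LYP-D3(BJ)/def2-SVP in the gas phase. The blind forecast of 22.0 kcal/mol for the barrier in electronic energy above the minimum at the reactant end of the path at B3LYP-D3(BJ)/def2-SVP in the gas phase was 1.6 kcal/mol too high, which counts as a hit.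

On the place of the saddle point: the blind forecast that the transition state would be central does not hold: judged by how far the bond changes have come at the transition state, 36% on average (under 40% early, over 60% late), the transition state is early; the per cent of the stretch says where it lies on the way, which is another measure.

Do the two forming bonds change together or one after the other? C1-C5 reaches half of its change at 56% of the stretch of the path in which the bonds change, and C4-C9 reaches half of its change at 50% of that stretch. As for the sequence, the blind forecast that C1-C5 would change before C4-C9 along the path is one that the numbers lean against: they put C4-C9 ahead, though not by enough on every measure for a firm call. The forecast that the path would run in one stage holds: the path has a single stage.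

Now we go to C1-C5 and C4-C9 again, on the far side of the saddle point: once 99% of the stretch of the path in which the bonds change lies behind, the electronic energy at B3LYP-D3(BJ)/def2-SVP in the gas phase has come to 23.4 kcal/mol below the minimum at the reactant end of the path; C1-C5 measures 1.73 Å (bond order 0.91), C4-C9 measures 1.59 Å (0.98).

From the point at 99% of that stretch the energy has 16.4 kcal/mol yet to fall to the minimum at the product end of the path. The calculation finds a reaction energy of -39.8 kcal/mol between the minima at the two ends of the path, in electronic energy at B3LYP-D3(BJ)/def2-SVP in the gas phase.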